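`CC(C)/[CH:5]=[S+:1]/[O-:7].CC/[CH:2]=[CH:3]\C>>CC[C@@H:2]1[C@H:5](C(C)C)[S:1][O:7][C@@H:3]1C`

`CC(C)/[CH:5]=[S+:1]/[O-:7].C/[CH:3]=[CH:2]\OC(F)(F)F>>CC(C)[C@@H:5]1[S:1][O:7][C@H:3](C)[C@@H:2]1OC(F)(F)F`

Taken from left to right as drawn, the one reaction is a 1,3-dipolar cycloaddition of a sulfine (a thiocarbonyl oxide) to an alkene and so is the other.

A single group separates the ethyl member from the trifluoromethoxy member: an ethyl group in the one stands where a trifluoromethoxy group stands in the other. The left-hand side of each reaction holds two separate molecules. One, common to both members, is the sulfine, in which C5 carries an isopropyl group and is double-bonded to S1, while S1, formally positive, is bonded to O7, formally negative. The other is an alkene with a double bond between C2 and C3. The right-hand side of each reaction holds one neutral molecule, a five-membered ring running through C2, C5, S1, O7 and C3. Two bonds stand on the right-hand side that the left-hand side does not have: C5-C2 forms and O7-C3 forms. C5-S1 drops to a single bond, and C2-C3 drops to a single bond. The formal charges on S1 and O7 are gone. On both sides of each reaction the varied group sits directly on C2, an atom whose bonds change, attached through a carbon atom in the ethyl member and through an oxygen atom in the trifluoromethoxy member.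

What is compared throughout is the electronic reaction energy in the gas phase; the same structures, those optimised at B3LYP-D3(BJ)/def2-SVP, are used at both levels; reaction energies are ranked with their signs, the more negative being the lower, and not ranked at 1.0 kcal/mol or less apart; either member's reaction energy is a difference between the separate, relaxed molecules of the two sides: right-hand side less left-hand side. Taken at M06-2X/def2-TZVP, the reaction energy is -36.3 kcal/mol in the ethyl member's case and -33.5 kcal/mol in the trifluoromethoxy member's; the two differ by 2.8 kcal/mol, with the ethyl member the lower. At ωB97M-V/def2-TZVP, -35.4 kcal/mol is computed as the reaction energy of the ethyl member, -33.5 kcal/mol as that of the trifluoromethoxy member: a difference of 1.9 kcal/mol, and the ethyl member lies lower. The trifluoromethoxy member's reaction energy less the ethyl member's equals the energy of an exchange on paper, in which the trifluoromethoxy member's reaction runs forwards and the ethyl member's backwards. As the level changes, the ethyl member's reaction energy shifts by +0.9 kcal/mol, the trifluoromethoxy member's by 0.0 kcal/mol; with its sign, the difference is +2.8 kcal/mol before and +1.9 kcal/mol after the change, 0.9 kcal/mol apart. In this class, where 480 pairs of 376 reactions are counted, by size, reaction energies shift by 0.6 kcal/mol in the median and differences change by 0.3 kcal/mol; eight in ten differences change by no more than 0.7 kcal/mol; a lower member can be named at M06-2X/def2-TZVP in 354 pairs: at ωB97M-V/def2-TZVP the same member is lower in 334, the other in none, and the call is too close in 20; that count includes this pair. For one more pair from the class, the difference at ωB97M-V/def2-TZVP can be put equal to the one at M06-2X/def2-TZVP, a rule that is off by 0.7 kcal/mol or less eight times out of ten; the lower member stays the lower in 334 of 354 pairs that can be ranked; one reaction energy alone shifts by 0.6 kcal/mol in the median, at least double the 0.3 kcal/mol of a difference; the counts compare one setting with the other and give no verdict on either level. This pair's own difference changes by 0.9 kcal/mol between the two settings, outside the rule's 0.7 kcal/mol; the ethyl member stays the lower member, at M06-2X/def2-TZVP and at ωB97M-V/def2-TZVP.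

How often such an estimate holds was counted on some computed cases of the class; for further cases it may hold less often.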